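`c1ccc(O[c:6]2[n:10][n:8][cH:9][n:7][n:3]2)cc1.[CH:1]#[CH:5]`

Two bonds have to be made, C6-C1 and C9-C5, and none has to be broken outright in this reaction: `c1ccc(O[c:6]2[n:10][n:8][cH:9][n:7][n:3]2)cc1.[CH:1]#[CH:5]>>c1ccc(O[C@:6]23[N:10]=[N:8][C@H:9]([N:7]=[N:3]2)[CH:5]=[CH:1]3)cc1`. As drawn, from left to right, this step is a Diels-Alder reaction of an azine with an alkyne. What are you looking at on the left? The azine is `c1ccc(O[c:6]2[n:10][n:8][cH:9][n:7][n:3]2)cc1`, a six-membered ring of four nitrogens and two carbons. The ring runs C6, N10, N8, C9, N7, N3 and back to C6, and you can see that C6 and C9 stand opposite each other, each between two nitrogens. What sits on those two carbons? C6 carries a phenoxy group through its oxygen, and C9 carries a hydrogen. The alkyne is `[CH:1]#[CH:5]`, acetylene itself, with one hydrogen on C1 and one on C5. Which alkyne carbon bonds to which ring carbon? C1 bonds to C6, and C5 bonds to C9. Now take the bonds that change order. C1-C5 drops from a triple to a double bond. In the ring, C6-N3 drops to a single bond, C6-N10 drops to a single bond, N7-C9 drops to a single bond and N8-C9 drops to a single bond. N3-N7 rises to a double bond, and N10-N8 rises to a double bond. What is new in the product, `c1ccc(O[C@:6]23[CH:1]=[CH:5][C@H:9]([N:8]=[N:10]2)[N:7]=[N:3]3)cc1`? You now have a bicyclic skeleton: three bridges of two atoms each link C6 and C9, with C6 bearing the oxygen, C1, N3 and N10, and C9 bearing the hydrogen, C5, N7 and N8. In the steps of this class two molecules meet at the saddle point; either barrier is a height above the separated molecules; energies, harmonic frequencies and geometries are from B3LYP-D3(BJ)/def2-SVP, each gas ideal, 1 atm, 298.15 K. A free energy of activation holds more than the electronic barrier: the changes in zero-point energy and thermal enthalpy, and the entropy change times minus the temperature. This step's barrier is 14.3 kcal/mol in electronic energy and 26.9 kcal/mol in free energy: a correction of +12.6 kcal/mol. Taken alone the entropy term amounts to +12.6 kcal/mol; joining two freely moving molecules into one unit at the saddle point trades translation and rotation for vibration. The corrections of 182 counted steps of the class have a median of +14.5 kcal/mol; four fifths lie from +12.5 kcal/mol to +16.4 kcal/mol; the step told here lies inside that range. The rule to carry over: electronic barrier plus 14.5 kcal/mol gives the barrier in free energy, within 2.0 kcal/mol for at least four in five counted steps. Here: 28.8 kcal/mol by the sum, 26.9 kcal/mol by the calculation: 1.9 kcal/mol apart, inside the margin.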